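Student: How far along its path does the saddle point of this step lie, and how does that stand among steps of its kind?

Tutor: Start with the ring of atoms in which the bonds change, and read it off the reaction as drawn: `C[Si](C)(C)[CH:8]=[N+:4]=[N-:9].C/[CH:7]=[CH:5]/C=O>>C[Si](C)(C)[C@@H:8]1[N:4]=[N:9][C@H:7](C)[C@H:5]1C=O`. At the saddle point the reacting atoms form a ring of five: C8, N4, N9, C7 and C5. Three of these atoms come from one molecule and two from the other, so take the molecules in turn.

The chain of three lies in `C[Si](C)(C)[CH:8]=[N+:4]=[N-:9]`, trimethylsilyldiazomethane. C8 carries a trimethylsilyl group and one hydrogen. N4, in the middle of the chain, has a formal plus charge, and N9, at its open end, has a formal minus charge. The pair lies in `C/[CH:7]=[CH:5]/C=O`, crotonaldehyde, drawn as the trans alkene. C7 and C5 are its two alkene carbons. C7 carries a methyl group and a hydrogen, and C5 carries a hydrogen and the aldehyde group, whose carbonyl carbon is bonded directly to C5. The product as drawn is `C[Si](C)(C)[C@@H:8]1[N:4]=[N:9][C@H:7](C)[C@H:5]1C=O`.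

The step drawn here, read from left to right, is a 1,3-dipolar cycloaddition of a diazo compound to an alkene.

Now walk round the five atoms. C8-C5 forms: this new bond joins the carbon bearing the trimethylsilyl group to the carbon bearing the aldehyde group. N9-C7 forms: this new bond joins the open nitrogen end of the chain to the carbon bearing the methyl group. C8-N4 drops to a single bond, and C5-C7 drops to a single bond. N4-N9 is drawn as a double bond on both sides of the arrow. The formal charges on N4 and N9 are gone in the product as drawn.

Read round the product to check the connections: C8 to N4, N4 to N9, N9 to C7, C7 to C5, and C5 back to C8. Each group stays where it started. The trimethylsilyl group remains on C8, the methyl group on C7 and the aldehyde group on C5, all three outside the ring. N4 and N9 carry no substituent, and the product is drawn with defined stereochemistry at C8, C7 and C5.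

A bond's progress is the share made of its change in Wiberg bond order from end to end of the path; the energies, electronic, in the gas phase, at B3LYP-D3(BJ)/def2-SVP, count from the complex of the two partners. 18.5 kcal/mol up to the saddle point, -16.0 kcal/mol from end to end of the path. At the saddle point C8-C5 measures 2.26 Å (bond order 0.34) and N9-C7 measures 2.07 Å (bond order 0.42). At the saddle point the two forming bonds have come 39% of their way on the mean; its class, 657 steps computed alike, has a median of 34%, with eight of ten from 27% to 39%: this step lies at the upper edge of that span. Up to a reaction energy of -23.3 kcal/mol, their median, these steps make up the more downhill half, with saddle points at a median of 32%; the other half at 37%: in this class the bonds have come less far at the saddle points of the more downhill steps; this step is of the less downhill half. Over 87 classes computed alike the classes' saddle points lie at a median of 27% in the most downhill third of the classes, by their median reaction energies (-107.9 kcal/mol to -31.5 kcal/mol), of 39% in the middle third and of 51% in the third at the uphill end (-9.5 kcal/mol to +39.7 kcal/mol); this step's class, at -23.3 kcal/mol, stands in the middle third; for related steps textbooks know this direction, the more downhill the earlier the saddle point, as the Hammond postulate. For steps of this kind the more reliable ωB97M-V/def2-TZVP puts the reaction energy about 8 kcal/mol lower than B3LYP-D3(BJ)/def2-SVP does, which would make it about -24 kcal/mol for this step. At ωB97M-V/def2-TZVP the median reaction energy for this step's class would be about -31 kcal/mol in place of -23.3 kcal/mol.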